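`[Pd+:3]([c:1]1cc2cc(cnc2nc1C1CC1)C(N[C@H]1C[C@@H](C1)C(C)(C)O)=O)(<-[P:6](C(C)(C)C)(C(C)(C)C)C(C)(C)C)<-[OH:5][B-:2]([c:4]1ccc(F)cc1)(O)O`

Next to the metal sit the fused aryl ring held through C1, which carries a cyclopropyl group beside that carbon, the phosphine held through P6, and the boronate held through O5. The step is `[Pd+:3]([c:1]1cc2cc(cnc2nc1C1CC1)C(N[C@H]1C[C@@H](C1)C(C)(C)O)=O)(<-[P:6](C(C)(C)C)(C(C)(C)C)C(C)(C)C)<-[OH:5][B-:2]([c:4]1ccc(F)cc1)(O)O>>[Pd:3](<-[P:6](C(C)(C)C)(C(C)(C)C)C(C)(C)C)(<-[OH:5][B:2](O)O)([c:4]1ccc(cc1)F)[c:1]1cc2cc(C(=O)N[C@H]3C[C@@H](C3)C(C)(C)O)cnc2nc1C1CC1`. OrbMol v2 (a neural network potential) supplied energies and coordinates. Pd3 carries tri-tert-butylphosphine through P6. Boron B2 carries the fluorophenyl ring through C4 and three hydroxyl groups, among them O5. At the start C4 is bound to B2 and already reaches the fourth site on Pd3. What happens here is a transmetalation from a bound boronate. The atoms Pd3, O5, B2 and C4 frame a ring around the moving carbon. C4 leaves B2 for Pd3.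

The forecaster, shown only the drawing, took the palladium for a cation bearing an electron-poor aryl ring and a very bulky phosphine, and took the anionic boronate for a donor whose C4-B2 bond was already long, polarised and rich in electrons. It reasoned that C4 already touched the metal in the vacant site opposite P6, so the step amounted to a slide from boron to palladium with little reorganisation, and that charge flowing to the cationic metal pointed to a low barrier. Strain in the ring of Pd3, O5, B2 and C4 kept that barrier from vanishing, it judged, as did the need for C4 to settle opposite a strongly donating phosphine among tert-butyl groups, while the para-fluorine counted for little. For the energy of the step it set charge annihilation and a strong palladium-aryl bond, which drove the step downhill, against the loss of the strong boron-carbon bond, the weak dative contact through O5 and the strongly donating phosphine opposite the new aryl group. Since the step ran downhill, it pictured a somewhat early saddle point, yet one with the palladium-carbon bond already well developed and the boron-carbon bond clearly stretched.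

Counting starts at the first minimum, with gas-phase electronic energy, unless noted. The calculation yields a barrier of 10.4 kcal/mol in electronic energy. The path was traced from one initial conformer. The guess for the barrier in electronic energy, 8.0 kcal/mol, turned out 2.4 kcal/mol too low. The same saddle point carries a barrier of 9.3 kcal/mol in free energy at 298 K, Grimme's treatment of low modes. The end lies 5.7 kcal/mol below the start in electronic energy, and the free energy of the step at 298 K comes to -6.8 kcal/mol. The end carries a barrier of 16.1 kcal/mol in electronic energy for the way back. On end minus start in electronic energy the forecaster named -14.0 kcal/mol, which is 8.3 kcal/mol too low. The potential mimics ωB97M-V/def2-TZVPD. The geometry comes next. Pd3-C4 is 2.34 Å at the start, 2.12 Å at the saddle point and 2.03 Å at the end. The guess for the forming bond at the transition state, 2.20 Å, ended up 0.08 Å too long. C4-B2 runs from 1.65 Å at the start to 2.00 Å at the saddle point. On the breaking bond at the transition state the forecaster offered 1.90 Å, which is 0.10 Å too short. Around Pd3, C4 faces P6 and O5 faces C1 in the transition structure. At the saddle point the angle P6-Pd3-C4 is 174°, at the end 178°. The remaining contacts complete the picture. At the transition state Pd3-C1 is 1.98 Å; it is 1.97 Å at the start and 1.98 Å at the end. At the start Pd3-O5 is 2.17 Å, at the saddle point 2.20 Å. The angle C4-Pd3-O5 reads 75° at the saddle, against 66° at the start and 85° at the end. Only this step of the coupling was computed, starting from the bound boronate.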